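What sits on the reacting atoms in `C[Si:6](C)(C)[N:5](c1ccc(Br)cc1)[CH:1]=[O:7]>>C[Si:6](C)(C)[O:7]/[CH:1]=[N:5]/c1ccc(Br)cc1`? In the reactant, Si6 carries three methyl groups and is bonded to N5, so a trimethylsilyl group stands on the nitrogen. N5 has three neighbours: Si6, the formyl carbon C1 and a benzene ring that bears a bromine para to the nitrogen. C1 carries one hydrogen and is double-bonded to O7, and O7 has no other neighbour. The reactant is a formamide with silicon and an aryl ring on its nitrogen, and no atom in it bears a formal charge.

The step drawn here, read from left to right, is a 1,3-shift of a silyl group from nitrogen to oxygen.

Which bonds have to change on the way across? Two bonds are drawn as made or broken. Si6-O7 forms, and Si6-N5 breaks. The two bonds of the central carbon change their order as well: N5-C1 rises to a double bond, and C1-O7 drops to a single bond.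

What does the other end of the step look like? O7 now stands between Si6 and C1, joined to each by a single bond. C1 keeps its hydrogen and is double-bonded to N5. N5 has the aryl ring as its one other neighbour, and it no longer has a bond to silicon. The double bond is drawn with O7 and the ring on opposite sides. This product is again uncharged, with no formal charge on any atom.

What stays as it was? The three methyl groups remain on Si6 in both structures, and the trimethylsilyl group travels as one unit. The bromine remains on the ring, and the ring remains on N5. C1 is bonded to N5 and to O7 at both ends of the step, so the chain of N5, C1 and O7 stays intact while silicon passes from one end of it to the other.

A bond's progress is the share made of its change in Wiberg bond order from end to end of the path; the energies, electronic, in the gas phase, at B3LYP-D3(BJ)/def2-SVP, count from the minimum at the reactant end of the path. This step's barrier is 20.1 kcal/mol and its reaction energy +2.0 kcal/mol. The saddle point in numbers: Si6-O7 2.04 Å (bond order 0.37) and Si6-N5 2.09 Å (bond order 0.43).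

The 46 steps of its class, computed alike, have a median of 51% for how far the two forming and breaking bonds have come at the saddle point, and eight of ten lie between 48% and 55%; here it is 48% on the mean: this step lies at the lower edge of that span, within a point of its end. These steps split at their median reaction energy, +9.2 kcal/mol: the less uphill half has its saddle points at a median of 49%, the other half at 53%: in this class the bonds have come less far at the saddle points of the less uphill steps; this step is of the less uphill half. Its class beside two others computed alike, in the order of their median reaction energies; each gives that median and the median of how far the bonds have come at the saddle points: 45 steps of the kind an addition of a singlet carbene to an alkyne (a cyclopropene forms): -66.8 kcal/mol, 26%; 45 steps of the kind a 1,3-dipolar cycloaddition of an azimine to an alkene: -26.9 kcal/mol, 39%; this step's own class, 46 steps: +9.2 kcal/mol, 51%. A next step of this step's class has 4 points to allow for around the class's median: eight of ten or more of its steps keep within that; less far the less uphill that next step is.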